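In `N#C[C:4]1(C#N)[CH2:7][N:9]1c1ccc(-c2cccc(Cl)c2)cc1>>N#C[C-:4](C#N)[N+:9](c1ccc(-c2cccc(Cl)c2)cc1)=[CH2:7]` one bond breaks, C4-C7, and N9-C7 rises to a double bond; no bond forms between atoms that were apart. This is a change within one molecule: one reactant gives one product, and no atom enters or leaves. The reactant is a neutral three-membered ring of two carbon atoms and one nitrogen atom, with C4, C7 and N9 as its corners. C4 carries two cyano groups in addition to its two ring bonds and has no hydrogen. C7 is the methylene corner of the ring, with two hydrogens and no other group. N9 is bonded to both ring carbons and carries an aryl group. That aryl group is a benzene ring joined to N9 through one carbon and, at the para position, to a second benzene ring. The second benzene ring bears a chlorine atom meta to the link between the two benzene rings. The product is an open chain of three atoms with N9 in the middle, in which N9 bears a formal positive charge and C4 a formal negative charge. The numbers of 49 reactions of our own computing, each, as drawn, a ring opening of an aziridine to an azomethine ylide, stand together on a card (a summary in numbers, counted over reactions of one class) of this reaction's class; without exception they start from an aziridine-2,2-dicarbonitrile with an aryl or hetaryl group on nitrogen. Electronic energies throughout, at ωB97M-V/def2-TZVP//B3LYP-D3(BJ)/def2-SVP in the gas phase; barriers are measured from the minimum at the reactant end of the path. The barriers on the card centre on a median of 32.6 kcal/mol and, for eight of ten, stay between 32.1 kcal/mol and 33.5 kcal/mol. Estimating each member by the median of all the others gives a mean absolute error of 0.6 kcal/mol, and 98% of the members come out within two kcal/mol. Without this reaction in the count the card's median, its estimate, is 32.6 kcal/mol. This reaction's barrier from the calculation itself is 32.5 kcal/mol. This barrier lies inside the span in which eight of ten of the card's barriers lie. Estimate and calculation lie 0.1 kcal/mol apart, the estimate too high; on the mean the card errs by 0.6 kcal/mol, so this miss is the smaller. At the saddle point, C4-C7 spans 2.00 Å to 2.02 Å over the card's middle eight tenths, is estimated at 2.01 Å and calculated at 2.00 Å.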